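In `C/[CH:3]=[C:1](/CN)[NH2:6]`, C1 carries the nitrogen N6 and an aminomethyl group, and its double bond runs to C3, which carries a methyl group. N6 carries two hydrogens, and H6 is one of them. In `C[CH:9]=[CH2:5]`, the double bond joins C9, which carries a methyl group, to the terminal carbon C5. The whole step is drawn as `C/[CH:3]=[C:1](/CN)[NH2:6].C[CH:9]=[CH2:5]>>[H]/[N:6]=[C:1](/CN)[CH:3](C)[CH:9](C)[CH3:5]`.

The labels show where each atom goes. The internal carbon C9 is bonded to C3 on the right-hand side, and the terminal carbon C5 has taken H6 and become a methyl group. Two bonds form, C3-C9 and C5-H6, and one breaks, N6-H6. C1-N6 rises to a double bond, while C3-C1 and C9-C5 each drop to a single bond. The reacting atoms C3, C1, N6, H6, C5 and C9 form a ring of six atoms at the transition state. The aminomethyl group and the two methyl groups stand outside that ring.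

What would one expect from these structures alone? The forecaster reasoned that all the bond changes would pass through a single transition state, so the path should run in one stage. The forecaster thought the barrier would be governed by the unactivated alkene and by the distortion needed to bring six atoms into a cycle and stretch N6-H6. The forecaster argued that the attack of C3 on C9 would build up charge at the nitrogen, and that this charge would then release H6. It expected C3-C9 to change before N6-H6 along the path. The forecaster expected a modestly exothermic step and inferred a central transition state.

Now the calculation can speak, and two conventions have to be fixed for it. What follows is electronic energy at B3LYP-D3(BJ)/def2-SVP in the gas phase wherever nothing else is named, with each barrier counted from the complex of the two partners. The bond orders are of Wiberg's kind, in the IAO basis and the charges are IAO charges.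

Where do the atoms stand near the start of the stretch? The three bonds to watch are the two that form and the one that breaks around H6 and C9. At 2% of the stretch of the path in which the bonds change the electronic energy at B3LYP-D3(BJ)/def2-SVP in the gas phase is 17.2 kcal/mol above the complex of the two partners, with C5-H6 at 2.01 Å (bond order 0.05), C3-C9 at 2.57 Å (0.06), N6-H6 at 1.03 Å (0.85).

How high is the top of the path? The calculation gives a 34.4 kcal/mol barrier in electronic energy above the complex of the two partners at B3LYP-D3(BJ)/def2-SVP in the gas phase. Beside it stands a 40.5 kcal/mol barrier in electronic energy above the complex of the two partners at ωB97M-V/def2-TZVP//B3LYP-D3(BJ)/def2-SVP in the gas phase. The blind forecast of 33.0 kcal/mol for the barrier in electronic energy above the complex of the two partners at B3LYP-D3(BJ)/def2-SVP in the gas phase was 1.4 kcal/mol too low, which counts as a hit.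

Where on the path does that top lie? The transition state comes at 37% of the stretch of the path in which the bonds change. As for its place, the blind forecast that the transition state would be central holds: judged by how far the bond changes have come, the transition state is central. And what of the hydrogen in transit between nitrogen and carbon? At the transition state, N6-H6 and C5-H6 are about equally far along.

Past the top, the eye goes back to the same three bonds.

At 75% of the stretch of the path in which the bonds change the electronic energy at B3LYP-D3(BJ)/def2-SVP in the gas phase is 11.5 kcal/mol above the complex of the two partners, with C5-H6 at 1.11 Å (bond order 0.88), C3-C9 at 2.01 Å (0.77), N6-H6 at 1.82 Å (0.07). At 75% of that stretch the path is not yet at its end: the energy there lies 35.0 kcal/mol above the minimum at the product end of the path. The step has a reaction energy in electronic energy between the minima at the two ends of the path at B3LYP-D3(BJ)/def2-SVP in the gas phase that comes to -23.5 kcal/mol.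

Do the bonds change together or one after the other? C3-C9 reaches half of its change at 43% of the stretch of the path in which the bonds change. N6-H6 reaches half of its change at 37% of that stretch. C5-H6 reaches half of its change at 38% of that stretch. The blind forecast that C3-C9 would change before N6-H6 along the path has the numbers leaning against it: they put N6-H6 ahead, though not by enough on every measure for a firm call.

What of the course of the path as a whole? The forecast that the path would run in one stage holds: the path runs in one stage.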